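`C/[N:8]=[CH:7]\C.C[N:6](C)[CH3:2]`

N6-C7 has to form, C2-N8 has to form and C2-N6 has to break in this reaction: `C/[N:8]=[CH:7]\C.C[N:6](C)[CH3:2]>>C[N:8]([CH:7](C)[N:6](C)C)[CH3:2]`. What is called its class here: steps of two public data sets, computed anew, whose bonds form, break and change in order between the same elements and in the same pattern as this one's.

Two neutral molecules come in, and neither holds a ring as drawn. One is an imine, `C/[CH:7]=[N:8]\C`. Its C7 and N8 are joined by a double bond; C7 carries a methyl group and a hydrogen, and N8 carries a methyl group of its own. The other is trimethylamine, `C[N:6](C)[CH3:2]`. Its N6 is a nitrogen with three methyl groups on it, and C2 is the carbon of one of those three.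

N6-C7 forms, which gives the amine nitrogen the imine carbon as a new neighbour. C2-N6 breaks and C2-N8 forms. The methyl group of C2 passes from N6 to N8 in the same step. C7-N8 drops to a single bond. N6 starts with three carbon neighbours and again has three, with C7 in the place of C2. At the saddle point the reacting atoms form a ring of four atoms: N6, C7, N8 and C2. The methyl group and the hydrogen on C7, the methyl group on N8 and the two other methyl groups on N6 take no part in any bond change.

The product, `C[CH:7]([N:8](C)[CH3:2])[N:6](C)C`, has two new bonds: C7 now bears two nitrogens, N6 and N8, beside its methyl group and its hydrogen, and each of those nitrogens bears two methyl groups.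

On geometries from B3LYP-D3(BJ)/def2-SVP throughout: electronic energies in the gas phase, with barriers from the separated molecules. 79.4 kcal/mol at B3LYP/def2-SVP, 70.6 kcal/mol at B3LYP-D3(BJ)/def2-SVP: this step's barrier moves by -8.8 kcal/mol between the two. Of its class 106 steps are computed alike: for them that move has a median of -6.7 kcal/mol, and eight of ten lie between -8.1 kcal/mol and -5.1 kcal/mol: this step lies under the lower end of that span. Add the class's median to a barrier at B3LYP/def2-SVP: in eight of ten or more of these steps the sum lay within 1.6 kcal/mol of the barrier at B3LYP-D3(BJ)/def2-SVP; on a next step of the class allow for as much. On this step itself 79.4 kcal/mol with the median added gives 72.7 kcal/mol, 2.1 kcal/mol from the 70.6 kcal/mol at B3LYP-D3(BJ)/def2-SVP: outside that allowance; with nothing added the two barriers lie 8.8 kcal/mol apart; this step is itself among the 106 steps counted.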